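The rings of case A, `c1(nc(C(Nc2cc(on2)C)=O)[cH:6][c:8](-[c:7]2[c:1](cc(c[cH:4]2)F)[F:5])[c:3]1CN)C`, are a pyridine and a benzene, joined by the single bond C7-C8; the benzene ring carries fluorine on C1 and on a further ring carbon. The pyridine ring also holds a methyl group, an aminomethyl group on C3, and an amide that leads to a methylisoxazole. In case B, `c1ccc(-c2nc(on2)-c2c[c:16]([c:12]([cH:11]c2)-[c:13]2[cH:14]ccc[c:9]2C)[CH2:15]OC)cc1OCC(O)=O`, a pair of benzene rings is joined by the single bond C12-C13, with a methoxymethyl group on C16 and an oxadiazole on the same ring. The step, each time, is a turn about the bond between two aromatic rings, through the plane. Both drawings share a pattern at the moving part: each ring holds one substituent and one hydrogen beside the axis. They part at one site, where case A has a halogen and case B a carbon group. Both energies and geometries were produced by the neural network potential OrbMol v2. Case A comes first. Of the four atoms beside the axis of case A, C3 bears a methylene carbon, C6 bears a hydrogen, C1 bears a fluorine and C4 bears a hydrogen. Going through the plane brings C1 of case A past C6 and C4 past C3. The measure is gas-phase electronic energy, from the first minimum. Passage through that plane takes a climb of 13.0 kcal/mol to the saddle point for case A. Each barrier comes from one starting conformer only. The twist of one ring against the other of case A reads 9° at the saddle, against about 55° in the form it leaves and about 80° in the form it reaches. On the edge where C1 of case A faces C6, the closest contact at the transition state is F5···H6 at 1.97 Å. The step of case A ends 1.2 kcal/mol above its start. The potential approximates ωB97M-V/def2-TZVPD. Case B repeats the motion about C12-C13, with the methoxymethyl group on one ring and a methyl group on the other. Of the four atoms beside the axis of case B, C9 bears a methyl group, C14 bears a hydrogen, C16 bears a methylene carbon and C11 bears a hydrogen. In the flat form of case B C16 lines up with C14, and C11 with C9. The ring pair here requires a climb of 18.1 kcal/mol to the saddle point for case B. At the transition state the twist of one ring against the other of case B comes to 2°; it is about 85° in the form it leaves and about 75° in the form it reaches. One saddle point was located in each molecule, and others may exist. Where C16 of case B passes C14, the nearest approach is H15···H14 at 1.88 Å. The end minus the start of case B is 0.5 kcal/mol, too little to call one the lower. The barrier of case B is 5.1 kcal/mol higher than that of case A. Away from the axis, case A carries its amide-linked isoxazole, and case B carries an oxadiazole with a phenoxyacetic acid chain. These are different molecules, so a gap in barrier need not come from the axis alone.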